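The forecaster saw the structures, the bonds that change, the level and the medium, and it saw no number of the calculation. Its task was to say how high the barrier of one step would be and how the transition state would look. The step as drawn is `O=C[C:6](=[CH2:8])[CH2:4][S:1][C:5]#[N:3]>>O=C[C:6]([CH2:8][N:3]=[C:5]=[S:1])=[CH2:4]`. As drawn, from left to right, this step is a [3,3]-sigmatropic rearrangement of an allylic cyanate or thiocyanate to an isocyanate or isothiocyanate. On the left, S1 is bonded to the methylene carbon C4 and to the cyano carbon C5, and C5 ends in N3. C6 carries the aldehyde group, the methylene end C8 through a double bond, and C4 through a single bond. Reading across the arrow, N3-C8 forms and S1-C4 breaks, C6-C8 drops to a single bond, N3-C5 drops from a triple to a double bond, and C4-C6 rises to a double bond, as does C5-S1.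

The forecaster reasoned that S1, C4, C6, C8, N3 and C5 would form one cyclic array. It reasoned that no charge and no moving proton would be involved, and that both partial bonds should be long and roughly synchronous because one carbon-to-heteroatom bond would break while another would form. The forming N3-C8 bond was expected to stay quite long because the stiff nitrogen end of a linear group would have to reach across. The breaking S1-C4 bond was expected to be stretched well past its normal length because it runs to a large sulfur atom. The forecaster judged that the transition state would be neither very early nor very late when both partial bonds were weighed against their normal lengths. The forecaster reasoned that the aldehyde group would help the allyl portion at the transition state.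

For the energies, unless something else is named, barriers are counted from the minimum at the reactant end of the path and given in free energy (low modes after Grimme, 1 M), in the gas phase, at ωB97M-V/def2-TZVP//B3LYP-D3(BJ)/def2-SVP. The calculation gives a 28.1 kcal/mol barrier above the minimum at the reactant end of the path, in free energy (low modes after Grimme, 1 M) at ωB97M-V/def2-TZVP//B3LYP-D3(BJ)/def2-SVP in the gas phase. The blind forecast of 27.0 kcal/mol for the barrier in free energy (low modes after Grimme, 1 M) above the minimum at the reactant end of the path at ωB97M-V/def2-TZVP//B3LYP-D3(BJ)/def2-SVP in the gas phase was 1.1 kcal/mol too low, which counts as a hit.

At the transition state the reacting atoms form a ring of six atoms. Along the path, the path runs in one stage. For the forming bond, the path runs to an N3-C8 distance of 1.43 Å at the product end of the path, and the saddle point has an N3-C8 distance of 2.05 Å at the transition state. The forecast of 2.12 Å for N3-C8 was 0.07 Å too long, which counts as a hit. The bond to sulfur starts from an S1-C4 distance of 1.86 Å at the reactant end of the path and reaches an S1-C4 distance of 2.51 Å at the transition state. The forecast of 2.42 Å for S1-C4 was 0.09 Å too short, which counts as a hit.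

By bond order is meant the Wiberg bond order in the IAO basis, by charge the IAO charge, at B3LYP-D3(BJ)/def2-SVP. The saddle point shows N3-C8 with a bond order of 0.36 at the transition state and S1-C4 with a bond order of 0.38. The two carbon-carbon links of the allyl part have C4-C6 with a bond order of 1.44 and C6-C8 with a bond order of 1.37. The links around the cyano carbon have C5-S1 with a bond order of 1.52 and N3-C5 with a bond order of 2.38. The sulfur atom shows S1 with a charge of 0.25 e at the reactant end of the path and S1 with a charge of 0.05 e at the transition state. The nitrogen atom shows N3 with a charge of -0.23 e at the reactant end of the path and N3 with a charge of -0.28 e at the transition state.

How far have the two main bonds come? N3-C8 stands at 36% of its change in bond order, and S1-C4 stands at 60% of its change in bond order. At the transition state, N3-C8 is less advanced than S1-C4. By this measure the two bonds are less synchronous than the forecaster expected. The two forming and breaking bonds have made 48% of their change in bond order on average at the transition state. The blind forecast that the transition state would be central holds: the transition state is central.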